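Look first at the groups on and next to the reacting atoms in this reaction: `COC(OC)[C:1]1=[CH:6][C:5](=O)[C:4]1(C)C>>COC(OC)[C:1]([CH:6]=[C:5]=O)=[C:4](C)C`. As drawn, from left to right, this step is an electrocyclic ring opening of a cyclobutenone to a vinylketene.

What do you have on the left? A four-membered ring of C1, C6, C5 and C4, with a double bond between C1 and C6. C5 is the ring's carbonyl carbon. Its neighbour C4 carries two methyl groups, C1 carries a dimethoxymethyl group, and C6 carries one hydrogen. And on the right? An open chain, with the ketene unit on C6 and C5 attached to an alkene on C1 and C4. C5 now has two neighbours, the oxygen and C6. C1 has three: the carbon of the dimethoxymethyl group, C6 and C4.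

Which bonds change between the two sides? C5-C4 breaks, and that opens the ring. Is any pair of atoms newly joined? None is. The new bonds are second bonds between atoms already joined: C5-C6 rises to a double bond, and C1-C4 rises to a double bond. C6-C1 drops to a single bond.

The geometries come from B3LYP-D3(BJ)/def2-SVP and stay the same at both levels; reaction energies are differences between the reactant and the product, each at its lowest located minimum; the energies are electronic, in the gas phase. At B3LYP-D3(BJ)/def2-SVP this step's reaction energy is -3.1 kcal/mol; at ωB97M-V/def2-TZVP it is 0.3 kcal/mol: the reaction energy shifts by +3.4 kcal/mol; so the reaction energy changes sign with the level. Within the class, over 919 counted steps, shifts run from +1.2 kcal/mol to +4.1 kcal/mol in eight cases of ten, with a median of +2.6 kcal/mol; this step is among those counted and lies inside that span. For a further step in this class, add 2.6 kcal/mol to its reaction energy at B3LYP-D3(BJ)/def2-SVP to estimate the one at ωB97M-V/def2-TZVP, usually to within 1.5 kcal/mol, as far as that span reaches from the median; it is the shift's spread that the margin measures: how near either level comes to the true value is another matter. On this step: -3.1 kcal/mol plus 2.6 kcal/mol gives -0.5 kcal/mol, where ωB97M-V/def2-TZVP gives 0.3 kcal/mol; 0.8 kcal/mol apart, inside the margin.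

How often such an estimate holds was counted on some computed cases of the class; for further cases it may hold less often.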